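`C[C@@H:5]1[CH2:8][C:3](c2c(F)c(F)c(F)c(F)c2F)=[N:2]1`

The bonds to be made and broken all lie among four labelled atoms, C5, C8, C3 and N2, in this reaction: `C[C@@H:5]1[CH2:8][C:3](c2c(F)c(F)c(F)c(F)c2F)=[N:2]1>>C/[CH:5]=[N:2]/[C:3](c1c(F)c(F)c(F)c(F)c1F)=[CH2:8]`. As drawn, from left to right, this step is a four-electron ring opening of a 1-azetine. The reactant, `C[C@@H:5]1[CH2:8][C:3](c2c(F)c(F)c(F)c(F)c2F)=[N:2]1`, is built on a four-membered ring, and going round it one meets N2, C3, C8 and C5. N2 is joined to C3 by a double bond and to C5 by a single bond, and it bears no hydrogen. C3 carries the pentafluorophenyl group, a benzene ring with fluorine on all five of its free positions. C8 is a plain methylene carbon with two hydrogens, linking C3 to C5. C5 bears a methyl group and one hydrogen. With four different neighbours, C5 is the one stereocentre of the molecule, and it is drawn with a defined configuration. No atom carries a formal charge.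

The ring opens at C8-C5, which breaks. C3-N2 drops to a single bond. C8-C3 rises to a double bond, and N2-C5 rises to a double bond. No atom is gained or lost, so the two molecules are isomers. The product, `[CH2:8]=[C:3](/[N:2]=[CH:5]/C)c1c(F)c(F)c(F)c(F)c1F`, is an open chain with two double bonds, running C8, C3, N2, C5. C8 is now a methylene end, and C5 has ceased to be a stereocentre. The new double bond at C5 is drawn with the methyl group and C3 on opposite sides.

On geometries from B3LYP-D3(BJ)/def2-SVP throughout: electronic energies in the gas phase, with barriers from the reactant at its lowest located minimum. Between B3LYP-D3(BJ)/def2-SVP and B3LYP-D3(BJ)/def2-TZVP this step's barrier moves by -1.7 kcal/mol: from 32.6 kcal/mol to 30.9 kcal/mol. Among the 328 steps of its class computed alike the median move is -1.3 kcal/mol; between -1.7 kcal/mol and -0.7 kcal/mol lie eight of ten: this step lies at the lower edge of that span. Add the class's median to a barrier at B3LYP-D3(BJ)/def2-SVP: in eight of ten or more of these steps the sum lay within 0.6 kcal/mol of the barrier at B3LYP-D3(BJ)/def2-TZVP; on a next step of the class allow for as much. For this step the sum is 31.3 kcal/mol and the barrier at B3LYP-D3(BJ)/def2-TZVP 30.9 kcal/mol: 0.4 kcal/mol apart, within the allowance.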